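Start at the reactant end of the path, with nothing taken on trust except the drawing: `CC(C)(CC#N)[C:7]#[CH:1].C[S:8][OH:2]>>CC(C)(CC#N)/[CH:7]=[CH:1]/[S@@:8](C)=[O:2]`. Two molecules stand there. The alkyne `[CH:1]#[C:7]C(C)(C)CC#N` ends in C1, which carries a hydrogen of its own and is triple-bonded to C7. C7 is bonded to a quaternary carbon that bears two methyl groups and a methylene with the cyano group on it. The sulfenic acid `C[S:8][OH:2]` holds a methyl group and O2 on S8, and H2 on O2. Now read the right-hand side atom by atom. In the product `C[S@@:8](=[O:2])/[CH:1]=[CH:7]/C(C)(C)CC#N`, C1 is bonded to S8, C7 is bonded to the former H2, and O2 has lost H2 and stays on S8. Two bonds form and one breaks: C7-H2 forms, C1-S8 forms, O2-H2 breaks. The atoms at stake are therefore C1, C7, S8, O2 and H2.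

As drawn, from left to right, this step is a syn addition of a sulfenic acid to an alkyne over five centres, giving the vinyl sulfoxide.

A class name describes a drawing, and a sceptic wants atoms and distances. Terms need fixing before any number is allowed in: unless the sentence names something else, read every energy as electronic energy at B3LYP-D3(BJ)/def2-SVP in the gas phase and every barrier as measured from the complex of the two partners. Likewise, charges are IAO charges and bond orders are Wiberg bond orders in the IAO basis.

Now look at H2 and S8. How far does H2 stand from C7, and S8 from C1, at a point on the climb? 26% of the way along the stretch of the path in which the bonds change, the electronic energy at B3LYP-D3(BJ)/def2-SVP in the gas phase lies 13.6 kcal/mol above the complex of the two partners; C7-H2 measures 1.79 Å (bond order 0.11), C1-S8 measures 2.60 Å (0.17), O2-H2 measures 1.01 Å (0.75).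

O2-H2 is the bond to keep in view, and C1-S8 with it. Where does the transition state lie? 49% of the stretch of the path in which the bonds change lies before the transition state. Judged by how far the bond changes have come, the transition state is early.

How high does that saddle stand? The calculation gives a barrier that comes to 17.9 kcal/mol in electronic energy above the complex of the two partners at B3LYP-D3(BJ)/def2-SVP in the gas phase. A sceptic asks for a second opinion on that figure, and it is a barrier that comes to 20.4 kcal/mol in electronic energy above the complex of the two partners at ωB97M-V/def2-TZVP//B3LYP-D3(BJ)/def2-SVP in the gas phase.

Now the hydrogen itself. H2 has two atoms to answer to, O2 and C7. Do O2-H2 and C7-H2 change one after the other, or together? Along the path O2-H2 and C7-H2 change together. At the transition state, has one of the two come further? O2-H2 and C7-H2 are about equally far along at the transition state.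

Where, then, does H2 stand just past the transition state, and what has become of C1-S8? 50% of the way along the stretch of the path in which the bonds change, the electronic energy at B3LYP-D3(BJ)/def2-SVP in the gas phase lies 17.8 kcal/mol above the complex of the two partners; C7-H2 measures 1.43 Å (bond order 0.38), C1-S8 measures 2.33 Å (0.44), O2-H2 measures 1.18 Å (0.49). From the point at 50% of that stretch the energy has 34.2 kcal/mol yet to fall to the minimum at the product end of the path. The whole path has a reaction energy of -16.4 kcal/mol in electronic energy between the minima at the two ends of the path at B3LYP-D3(BJ)/def2-SVP in the gas phase. A basis as small as def2-SVP describes oxidised sulfur poorly. This step's reaction energy is better taken from ωB97M-V/def2-TZVP, which on the same geometries gives -24.5 kcal/mol.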